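`C[C@H](C(=O)NCc1ccc(C(F)(F)F)nc1[S:8][C@@H:6]1[CH2:5][CH2:3][C@@H:4]([CH3:1])[CH2:2][CH2:7]1)c1ccc(NS(C)(=O)=O)c(F)c1`

Start with the part that moves, the ring C4-C3-C5-C6-C7-C2 in this molecule. `C[C@H](C(=O)NCc1ccc(C(F)(F)F)nc1[S:8][C@@H:6]1[CH2:5][CH2:3][C@@H:4]([CH3:1])[CH2:2][CH2:7]1)c1ccc(NS(C)(=O)=O)c(F)c1` On C4 you find the methyl C1, and across the ring, on C6, the sulfur S8, which ties the ring to a pyridine carrying a trifluoromethyl group. From the pyridine carbon beside the sulfur an amide arm runs out through a methylene, and at its far end sits a fluorinated phenyl ring with a methylsulfonylamino group. What happens in this step? The step is a cyclohexane ring leaving its chair. How does the ring stand at the outset? C1 on C4 is equatorial and S8 on C6 is equatorial in the starting chair. Behind both geometries and energies stands the neural network potential OrbMol v2.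

The forecaster took the starting chair for a relaxed form and reasoned that almost all of the cost had to come from the ring itself, as torsional strain from eclipsing along bonds such as C3-C5 and C2-C7, plus some angle strain at the crest. For a baseline the forecaster turned to the parent ring. With the methyl and the sulfur sitting across from each other, the forecaster judged that a well-chosen twist could keep both pointing outward, with neither forced over the ring, so the end form ought to cost little beyond the parent value. At the crest, the forecaster thought, a substituted carbon might have to enter the nearly planar stretch and add a little strain, yet the long bonds of sulfur to carbon and its soft torsions seemed to make C6 forgiving, and the methyl on C4 looked like a trifling addition. The heavy side chain, with its pyridine and amide arm, seemed to the forecaster far enough away just to follow along, with dispersion nudging the values faintly either way. The forecaster therefore settled on a barrier near the parent value, a touch above it, and an end form costing about what the parent's does.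

What does the calculation find? The ring begins as a chair and ends as a twist-boat. At the saddle point the ring's puckering amplitude comes to 0.61 Å; it is 0.58 Å in the chair and 0.80 Å in the twist-boat. The measure is gas-phase electronic energy, from the first minimum. Along this path you climb to a saddle point 11.4 kcal/mol above the start. The path was followed from one starting conformer. How did the forecast do on that crest? On the barrier the forecaster offered 10.8 kcal/mol, which is 0.6 kcal/mol too low. Where does the path end? The end lies 6.9 kcal/mol above the start. That leaves a return barrier of 4.5 kcal/mol. And the forecast for the end? The guess for the end minus the start, 5.9 kcal/mol, came out 1.0 kcal/mol too low. The potential approximates ωB97M-V/def2-TZVPD. What comes after the twist-boat? The step ends short of the opposite chair, which was not calculated.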